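Bonds to make and break, read off the labels: `c1ccc([CH:5]=[N+:2]=[N-:7])cc1.NC(=O)[CH:9]=[CH2:8]>>NC(=O)[C@@H:9]1[N:7]=[N:2][C@@H:5](c2ccccc2)[CH2:8]1`. The step drawn here, read from left to right, is a 1,3-dipolar cycloaddition of a diazo compound to an alkene. New on the product side are C5-C8 and N7-C9, two bonds, each joining an atom of one molecule to an atom of the other. On the alkene side, C8-C9 drops to a single bond. On the diazo side, C5-N2 drops to a single bond. Now the molecules. The left partner, `[N-:7]=[N+:2]=[CH:5]c1ccccc1`, is phenyldiazomethane: its carbon C5 carries the phenyl ring and one hydrogen, and the chain C5, N2, N7 ends at N7. The drawing puts a formal plus charge on N2 and a formal minus charge on N7. The right partner, `[CH2:8]=[CH:9]C(N)=O`, is acrylamide: C8 is the methylene end of its alkene, and C9 is the inner alkene carbon, carrying the primary amide group. The product, `NC(=O)[C@H:9]1[CH2:8][C@H:5](c2ccccc2)[N:2]=[N:7]1`, is one neutral molecule built on a five-membered ring of C9, N7, N2, C5 and C8, and the formal charges of the diazo unit are gone. Note the orientation: the phenyl-bearing C5 bonds to the methylene end, and the terminal N7 bonds to the amide-bearing C9, so C8 stands between the two substituted ring carbons. C5 and C9 are both stereocentres in the product, and the drawing fixes the configuration at each. In this class two molecules become one; both reaction energies are differences between the separate, relaxed molecules of the two sides, product side less reactant side; geometries, harmonic frequencies and energies are all computed at B3LYP-D3(BJ)/def2-SVP in the gas phase; free energies are for ideal gases at 298.15 K, each species at 1 atm. The electronic reaction energy of this step, -31.3 kcal/mol, becomes -13.8 kcal/mol in free energy: the correction amounts to +17.5 kcal/mol. By itself the entropy term is +13.9 kcal/mol: of two molecules' translation and rotation only one molecule's is left in the product; the rest of the correction, +3.6 kcal/mol, is zero-point energy and thermal enthalpy. For the 22,021 computed steps of whatever class in which two molecules become one, the largest with 28 non-hydrogen atoms, the middle one of the corrections is +18.1 kcal/mol; four in five stay between +16.1 kcal/mol and +19.7 kcal/mol; without a class to go by, the estimate is the electronic reaction energy plus 18.1 kcal/mol, give or take 2.0 kcal/mol. The margin is too narrow for some kinds of joining, though, whose correction is only about 15 kcal/mol. In this one class 719 steps are counted: median correction +18.4 kcal/mol, four fifths of them between +17.2 kcal/mol and +19.5 kcal/mol; this step's own correction lies inside that range. For a further step of the class: add 18.4 kcal/mol to its electronic reaction energy to obtain the one in free energy; margin 1.2 kcal/mol, that range's farthest reach from its median; what the margin covers is the correction's spread, not the error of a reaction energy. On this step the coarser rule gives -13.2 kcal/mol against -13.8 kcal/mol computed: 0.6 kcal/mol apart, inside the coarser rule's margin of 2.0 kcal/mol. By the class's rule the estimate is -31.3 kcal/mol plus 18.4 kcal/mol, or -12.9 kcal/mol: a gap of 0.9 kcal/mol to the computed -13.8 kcal/mol, inside that rule's margin of 1.2 kcal/mol; here the coarser rule comes nearer.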